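`CO[C:8]1=[CH:9][C:6](=O)[C@H:7]1CC#N>>CO/[C:8]([CH:9]=[C:6]=O)=[CH:7]\CC#N`

`CO[C:8]1=[CH:9][C:6](=O)[C@@H:7]1C1OCCO1>>CO/[C:8]([CH:9]=[C:6]=O)=[CH:7]\C1OCCO1`

One class holds both reactions shown: taken from left to right as drawn, either one is an electrocyclic ring opening of a cyclobutenone to a vinylketene.

The single change between the two structures is the group on C7: a cyanomethyl group in the cyanomethyl member, a 1,3-dioxolan-2-yl group in the 1,3-dioxolan-2-yl member. The cyanomethyl group is attached through its methylene carbon, which bears the cyano group. The 1,3-dioxolan-2-yl group is a five-membered ring, attached through the carbon that lies between its two oxygens. On the left-hand side of each reaction stands a four-membered ring of C6, C7, C8 and C9. In that ring C6 carries the carbonyl oxygen, C8 carries the methoxy group, C8 and C9 share the double bond, and C7 carries a hydrogen and the varied group. On the right-hand side of each reaction stands an open chain. In both members the C6-C7 bond breaks. C6-C9 rises to a double bond, and C6 is then doubly bonded to C9 and to its oxygen. C8-C7 rises to a double bond, and C9-C8 drops to a single bond. The varied group sits directly on C7 on both sides, and so on an atom whose bonds change: on the left-hand side C7 is a ring carbon, and on the right-hand side it is the chain end of the C8-C7 double bond.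

Structures are not part of the comparison: reactants and products are those of B3LYP-D3(BJ)/def2-SVP, and so are the harmonic frequencies; both reaction energies are defined alike: the difference between the reactant and the product, each at its lowest located minimum, with the left-hand side subtracted; lower means more negative or less positive, and a lower member is named only where the two differ by more than 1.0 kcal/mol; the four reaction energies are computed at B3LYP-D3(BJ)/def2-SVP for the gas phase; in the free energies the temperature is 298.15 K and each molecule is an ideal gas at 1 atm.

The cyanomethyl member's reaction energy in electronic energy amounts to 4.7 kcal/mol, the 1,3-dioxolan-2-yl member's to 6.0 kcal/mol: the cyanomethyl member is lower in reaction energy by 1.3 kcal/mol.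

The reaction energies in free energy are 2.0 kcal/mol (the cyanomethyl member) and 3.2 kcal/mol (the 1,3-dioxolan-2-yl member), so that the cyanomethyl member lies 1.2 kcal/mol lower.

The difference, the 1,3-dioxolan-2-yl member's reaction energy less the cyanomethyl member's, is what a formal exchange would cost or give: the 1,3-dioxolan-2-yl member's reaction forwards together with the cyanomethyl member's backwards.

The step from electronic energy to free energy changes the reaction energy of the cyanomethyl member by -2.7 kcal/mol and that of the 1,3-dioxolan-2-yl member by -2.8 kcal/mol; the difference was +1.3 kcal/mol and becomes +1.2 kcal/mol: a change of 0.1 kcal/mol.

Within the class (275 counted pairs from 256 reactions), this change of the kind of energy shifts a reaction energy by 2.0 kcal/mol and the difference within a pair by 0.5 kcal/mol, median sizes; in eight pairs out of ten the difference changes by at most 1.0 kcal/mol; for the 198 pairs that can be ranked in electronic energy, the ranking in free energy is the same in 188, reversed in none and too close to call in 10; this pair is part of that count.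

For a pair of the class that was not counted, take the difference in free energy to be its value in electronic energy: within 1.0 kcal/mol of that value eight times out of ten; the ranking is kept in 188 of 198 ranked pairs; one reaction energy alone shifts by 2.0 kcal/mol in the median, at least double the 0.5 kcal/mol of a difference; whether the harmonic treatment is right in itself, these counts do not say.

For this pair the rule is off by 0.1 kcal/mol, a miss within the 1.0 kcal/mol that covers eight pairs in ten; in electronic energy as in free energy, the lower reaction energy belongs to the cyanomethyl member.

How often such an estimate holds was counted on some computed cases of the class; for further cases it may hold less often.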